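The bonds to be made and those to be lost are read from the reaction as drawn, `C[C:8](C)=[S+:3][O-:1].CC[C:9]#[CH:7]>>CC[C:9]1=[CH:7][C:8](C)(C)[S:3][O:1]1`. As drawn, from left to right, this step is a 1,3-dipolar cycloaddition of a sulfine (a thiocarbonyl oxide) to an alkyne. Two bonds form, C8-C7 and O1-C9. The sulfine `C[C:8](C)=[S+:3][O-:1]` is a chain of three atoms: C8 is doubly bonded to S3, and S3 is singly bonded to O1, with a formal positive charge on S3 and a formal negative charge on O1. C8 bears two methyl groups. The alkyne `[CH:7]#[C:9]CC` is terminal: C7 bears one hydrogen, and C9 bears an ethyl group. No drawn bond breaks outright; C8-S3 drops to a single bond, and C7-C9 is a double bond in place of the triple bond. The product `CC[C:9]1=[CH:7][C:8](C)(C)[S:3][O:1]1` carries no formal charges and holds a five-membered ring of O1, S3, C8, C7 and C9. A reaction energy is the difference between the separate, relaxed molecules of the two sides; the geometries come from B3LYP-D3(BJ)/def2-SVP and stay the same at both levels; all energies are electronic energies in the gas phase. The reaction energy of this step is -60.4 kcal/mol at B3LYP-D3(BJ)/def2-SVP, -42.2 kcal/mol at B3LYP-D3(BJ)/def2-TZVP, a shift of +18.2 kcal/mol. Within the class, over 679 counted steps, the shift has its median at +19.0 kcal/mol; +17.7 kcal/mol to +20.7 kcal/mol holds eight of ten; this step is among those counted and lies inside that span. On a further step of the class, the class's rule gives that step's reaction energy at B3LYP-D3(BJ)/def2-TZVP as the one at B3LYP-D3(BJ)/def2-SVP plus 19.0 kcal/mol, allowing 1.7 kcal/mol, as far as that span reaches from the median; the margin tells how well the one level can stand in for the other in this class, not how accurate either is. For this step the rule yields -60.4 kcal/mol plus 19.0 kcal/mol, that is -41.4 kcal/mol; the value computed at B3LYP-D3(BJ)/def2-TZVP is -42.2 kcal/mol, a gap of 0.8 kcal/mol, inside the margin.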